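Look at the two molecules on the board before you think about any mechanism. On one side you have `CC(C)[C:4]#[N+:5][O-:1]`, and on the other `OC[C:8]#[CH:7]`. What sits on the reacting atoms? C4 carries an isopropyl group and is triply bonded to N5, and N5 carries the oxygen O1, with a formal positive charge on N5 and a formal negative charge on O1. In the second molecule, the alkyne carbon C8 bears the hydroxymethyl group, while C7 bears a hydrogen. You therefore have two reacting ends on each molecule: C4 and O1 on one, C7 and C8 on the other.

How can those ends meet? There are two ways, and each way makes two new bonds. One of them is drawn as `CC(C)[C:4]#[N+:5][O-:1].OC[C:8]#[CH:7]>>CC(C)[c:4]1[n:5][o:1][c:8](CO)[cH:7]1`. Here C4-C7 forms and O1-C8 forms. The product `CC(C)c1cc(CO)on1` has the hydroxymethyl group on the ring carbon bonded to oxygen, and this is the substituted carbon at oxygen path. The other way is drawn as `CC(C)[C:4]#[N+:5][O-:1].OC[C:8]#[CH:7]>>CC(C)[c:4]1[n:5][o:1][cH:7][c:8]1CO`. Here C4-C8 forms and O1-C7 forms. The product `CC(C)[c:4]1[n:5][o:1][cH:7][c:8]1CO` has the hydroxymethyl group on the ring carbon next to C4, and this is the substituted carbon at carbon path. Each product ring has five atoms, with N5 and O1 bonded to each other.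

What should you expect from the drawings alone? The forecaster reasoned that joining C4 to C8 would force the isopropyl and hydroxymethyl groups toward each other on adjacent ring carbons. It reasoned that joining C4 to C7 would keep those two groups apart. The forecaster thought that the best orbital match would pair C4 with C7 and O1 with C8. The forecaster expected that the substituted carbon at oxygen path would have the lower barrier, and it guessed a size for the gap too.

The setting, unless another is named: electronic energy, ωB97M-V/def2-TZVP//B3LYP-D3(BJ)/def2-SVP, the gas phase, with a barrier measured from the separated molecules. Concerning the order of the two paths, the blind forecast that the substituted carbon at oxygen path would have the lower barrier holds: the barrier in electronic energy above the separated molecules at ωB97M-V/def2-TZVP//B3LYP-D3(BJ)/def2-SVP in the gas phase on the substituted carbon at oxygen path, 10.7 kcal/mol, is lower than that on the substituted carbon at carbon path, 13.6 kcal/mol. As for the size of the gap, the blind forecast of 2.5 kcal/mol for the gap by which the substituted carbon at oxygen path would lie below the other, both barriers taken in electronic energy above the separated molecules at ωB97M-V/def2-TZVP//B3LYP-D3(BJ)/def2-SVP in the gas phase, came out 0.4 kcal/mol too small, which counts as a hit.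

Now follow each path to its saddle point. The bond orders are of Wiberg's kind, in the IAO basis, at B3LYP-D3(BJ)/def2-SVP. In both transition states the reacting atoms form a ring of five atoms. Start with the substituted carbon at oxygen path. C4-C7 has made 24% of its change in bond order at the transition state of the substituted carbon at oxygen path, and O1-C8 has made 14% of its change in bond order. Now turn to the other path. C4-C8 has made 22% of its change in bond order at the transition state of the substituted carbon at carbon path, and O1-C7 has made 19% of its change in bond order. How do those two bonds compare there? At the transition state of the substituted carbon at carbon path, C4-C8 and O1-C7 are about equally far along. And the position along the path? The transition state is early in both paths.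

Where does the calculation leave the fork? The substituted carbon at oxygen path is favoured over the substituted carbon at carbon path, of the paths computed, and the barrier in electronic energy above the separated molecules at ωB97M-V/def2-TZVP//B3LYP-D3(BJ)/def2-SVP in the gas phase of the substituted carbon at oxygen path lies 2.9 kcal/mol below that of the substituted carbon at carbon path.

What sets the two transition states apart? Take the overall progress of bond making. The mean share of their change in bond order that the two forming bonds have made at the transition state of the substituted carbon at carbon path, 20%, and that at the transition state of the substituted carbon at oxygen path, 19%, are about the same. And the balance between the two forming bonds? The synchronicity at the transition state of the substituted carbon at oxygen path, 0.74, is smaller than that at the transition state of the substituted carbon at carbon path, 0.92. Next, look at the products. The reaction energy in electronic energy between the separate, relaxed molecules of the two sides at ωB97M-V/def2-TZVP//B3LYP-D3(BJ)/def2-SVP in the gas phase on the substituted carbon at carbon path, -84.1 kcal/mol, is higher than that on the substituted carbon at oxygen path, -85.7 kcal/mol. Finally, you can set one further pair of barriers beside that gap. The barrier in electronic energy above the separated molecules at B3LYP-D3(BJ)/def2-SVP in the gas phase on the substituted carbon at carbon path, 7.9 kcal/mol, is higher than that on the substituted carbon at oxygen path, 4.9 kcal/mol.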